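`C/[CH:8]=[C:7](\N)[CH:2]=[CH2:1]`

Let us start with the ring in which the bonds change: at the saddle point the reacting atoms C1, C2, C7 and C8 form a ring of four atoms. We draw the open chain as `C/[CH:8]=[C:7](\N)[CH:2]=[CH2:1]`. C8 carries a methyl group and a hydrogen, C7 carries the amino group, C2 is the inner carbon of the vinyl end, and C1 is the terminal methylene carbon. The product is `C[C@H:8]1[CH2:1][CH:2]=[C:7]1N`.

We read the changes off the two drawings. C8-C1 forms. C7-C8 drops to a single bond. C7-C2 rises to a double bond. C2-C1 drops to a single bond. One bond forms and nothing breaks outright. C8 ends up with four different neighbours, so a stereocentre is set there.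

Now we need a convention for the energies: unless something else is named, an energy here is an electronic energy at B3LYP-D3(BJ)/def2-SVP in the gas phase, and a barrier is counted from the minimum at the reactant end of the path. The saddle point and the minima on both sides were optimised at that level, and every other level we write on the board is a single point on those structures.

How high is the climb to the saddle point, and where does the product end lie? For the climb we write down a barrier in electronic energy above the minimum at the reactant end of the path at B3LYP-D3(BJ)/def2-SVP in the gas phase that comes to 40.4 kcal/mol. For the product end the calculation finds a reaction energy in electronic energy between the minima at the two ends of the path at B3LYP-D3(BJ)/def2-SVP in the gas phase that comes to 5.8 kcal/mol.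

How far does the number differ from one level to the next? We begin with the nearest name. Here we get a barrier in electronic energy above the minimum at the reactant end of the path at B3LYP/def2-SVP//B3LYP-D3(BJ)/def2-SVP in the gas phase that comes to 40.8 kcal/mol. Set against the geometry's own level, in electronic energy in the gas phase, the change from B3LYP-D3(BJ)/def2-SVP to B3LYP/def2-SVP//B3LYP-D3(BJ)/def2-SVP moves the barrier, counted from the minimum at the reactant end of the path, by 0.4 kcal/mol, which counts as about the same.

Next on the board comes a barrier in electronic energy above the minimum at the reactant end of the path at M06-2X/def2-TZVP//B3LYP-D3(BJ)/def2-SVP in the gas phase that comes to 42.2 kcal/mol. As for the shift, in electronic energy in the gas phase, the change from B3LYP-D3(BJ)/def2-SVP to M06-2X/def2-TZVP//B3LYP-D3(BJ)/def2-SVP raises the barrier, counted from the minimum at the reactant end of the path, by 1.9 kcal/mol. Beside it we note a reaction energy in electronic energy between the minima at the two ends of the path at M06-2X/def2-TZVP//B3LYP-D3(BJ)/def2-SVP in the gas phase that comes to 5.4 kcal/mol.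

The remaining level yields a barrier in electronic energy above the minimum at the reactant end of the path at ωB97M-V/def2-TZVP//B3LYP-D3(BJ)/def2-SVP in the gas phase that comes to 41.2 kcal/mol. Its product end comes with a reaction energy in electronic energy between the minima at the two ends of the path at ωB97M-V/def2-TZVP//B3LYP-D3(BJ)/def2-SVP in the gas phase that comes to 4.2 kcal/mol. For the barrier, in electronic energy in the gas phase, the change from B3LYP-D3(BJ)/def2-SVP to ωB97M-V/def2-TZVP//B3LYP-D3(BJ)/def2-SVP moves the barrier, counted from the minimum at the reactant end of the path, by 0.8 kcal/mol, which counts as about the same.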